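`Fc1ccc([C:3]([CH:1]=[CH2:9])=[CH2:5])cc1.O=[N+]([O-])[C:8]#[C:7]C(F)(F)F>>O=[N+]([O-])[C:8]1=[C:7](C(F)(F)F)[CH2:9][CH:1]=[C:3](c2ccc(F)cc2)[CH2:5]1`

`C[C:3]([CH:1]=[CH2:9])=[CH2:5].O=[N+]([O-])[C:8]#[C:7]C(F)(F)F>>C[C:3]1=[CH:1][CH2:9][C:7](C(F)(F)F)=[C:8]([N+](=O)[O-])[CH2:5]1`

As drawn, from left to right, either reaction is a Diels-Alder reaction with an alkyne as the dienophile.

The same alkyne enters both reactions as the dienophile, `O=[N+]([O-])[C:8]#[C:7]C(F)(F)F`: its triple bond C7-C8 carries a trifluoromethyl group on C7 and a nitro group on C8. The diene in both is built on the same four-carbon chain, C5, C3, C1, C9, with the double bonds C3-C5 and C9-C1 joined by the single bond C1-C3; C5 and C9 are methylene ends, and C1 carries one hydrogen. The bond changes are also the same in the two reactions. Two bonds form, C9-C7 and C5-C8, and no bond breaks. C3-C5 and C9-C1 each drop to a single bond, C1-C3 rises to a double bond, and C7-C8 drops to a double bond. Each product is a ring of six carbon atoms, closed by the two new bonds, with C5 and C9 as its methylene carbons, the nitro group still on C8 and the trifluoromethyl group still on C7. The one group that is changed stands on C3. In the 4-fluorophenyl member it is a 4-fluorophenyl group, a benzene ring bonded to C3 through one ring carbon, with fluorine on the ring carbon opposite; the diene of the methyl member carries a methyl group there and is isoprene. C3 forms no new bond itself; it stands directly next to C5, an atom that does. The group remains on C3 in each product.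

Every barrier below is an electronic energy in the gas phase; a barrier means, for both members, the height above the separated molecules; two barriers that lie 1.0 kcal/mol or less apart count as too close to call; both levels use one set of geometries, optimised at B3LYP-D3(BJ)/def2-SVP. The 4-fluorophenyl member comes to a barrier of 6.4 kcal/mol at M06-2X/def2-TZVP, the methyl member to one of 7.9 kcal/mol; between the two lies a gap of 1.5 kcal/mol, the 4-fluorophenyl member being the lower. At ωB97M-V/def2-TZVP the calculation gives 6.6 kcal/mol for the 4-fluorophenyl member and 8.1 kcal/mol for the methyl member; the gap is 1.5 kcal/mol, and the lower barrier is the 4-fluorophenyl member's. The 4-fluorophenyl member's barrier moves by +0.2 kcal/mol from M06-2X/def2-TZVP to ωB97M-V/def2-TZVP, the methyl member's by +0.2 kcal/mol; the gap, the methyl member's barrier less the 4-fluorophenyl member's, stays at +1.5 kcal/mol: unchanged to the tenth. With 248 pairs of 278 reactions of this class counted, the sizes of the moves have these medians: 0.4 kcal/mol for a barrier, 0.2 kcal/mol for a gap; for eight of ten gaps the move is 0.4 kcal/mol or less; of the 150 pairs with a called gap at M06-2X/def2-TZVP the order is the same at ωB97M-V/def2-TZVP for 142, the other way round for none and too close to call for 8; the class's count takes in this pair too. Where a further pair of the class comes in, the gap at M06-2X/def2-TZVP stands for the gap at ωB97M-V/def2-TZVP, give or take 0.4 kcal/mol in eight cases of ten; the barriers themselves move at least twice as far: 0.4 kcal/mol in the median against 0.2 kcal/mol; the 0.4 kcal/mol comes from the spread of the gaps' moves and says nothing of the error of either level. This pair's gap moves by 0.0 kcal/mol, within the allowance of 0.4 kcal/mol; and the order stands: the lower barrier is the 4-fluorophenyl member's at M06-2X/def2-TZVP and at ωB97M-V/def2-TZVP.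

How often such an estimate holds was counted on some computed cases of the class; for further cases it may hold less often.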